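`CC[C:5](C)=[N+:1]=[N-:2].FC(F)C[C:7]#[CH:3]`

Two bonds have to be made, C5-C3 and N2-C7, and no bond has to be broken outright, in the reaction `CC[C:5](C)=[N+:1]=[N-:2].FC(F)C[C:7]#[CH:3]>>CC[C@@:5]1(C)[N:1]=[N:2][C:7](CC(F)F)=[CH:3]1`. The labels fix the pairing. C5, the diazo carbon, carries a methyl and an ethyl group and is doubly bonded to N1, which bears the positive formal charge; N2, the terminal nitrogen, bears the negative one. In the alkyne, C3 is the terminal carbon with its hydrogen, and C7 carries the difluoroethyl group, whose two fluorine atoms stand on the outer carbon of the chain, one methylene removed from C7.

The product is a five-membered ring of C5, N1, N2, C7 and C3. C5-N1 drops to a single bond, and the triple bond between C3 and C7 is drawn as a double bond in the product. N1 and N2 are doubly bonded in the ring, and the product carries no formal charges. C5 goes to the terminal carbon and N2 to the substituted one, so the difluoroethyl group stands on the ring carbon next to N2, and the hydrogen stays on C3, next to C5. C5 is drawn as a stereocentre with its methyl and ethyl groups. The step drawn here, read from left to right, is a 1,3-dipolar cycloaddition of a diazo compound to an alkyne.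

What the structures leave open is the energy of the path and the place of its transition state. For all that comes next, what follows is electronic energy at B3LYP-D3(BJ)/def2-SVP in the gas phase, with each barrier counted from the complex of the two partners, wherever nothing else is named, and by bond order is meant the Wiberg bond order in the IAO basis. The atoms to watch are the pairs C5, C3 and N2, C7. At 25% of the stretch of the path in which the bonds change, the electronic energy at B3LYP-D3(BJ)/def2-SVP in the gas phase is 13.1 kcal/mol above the complex of the two partners, with C5-C3 at 2.27 Å (bond order 0.24), N2-C7 at 2.45 Å (0.18).

Where does the transition state lie? The transition state comes at 28% of the stretch of the path in which the bonds change. How far have the two forming bonds come at that point? Early or late is judged here by the bond orders: on average the two forming bonds have come 24% of their way at the transition state (early under 40%, late over 60%), which makes it early; the place on the way, in per cent of the stretch, is a second measure. How high does the path go? The calculation finds a barrier of 13.4 kcal/mol at B3LYP-D3(BJ)/def2-SVP in the gas phase, in electronic energy, above the complex of the two partners. Beside it stands a barrier of 15.0 kcal/mol at ωB97M-V/def2-TZVP//B3LYP-D3(BJ)/def2-SVP in the gas phase, in electronic energy, above the complex of the two partners. The path has a single stage.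

Beyond the transition state, the pairs to look at are still C5, C3 and N2, C7. At 96% of the stretch of the path in which the bonds change, the electronic energy at B3LYP-D3(BJ)/def2-SVP in the gas phase is 42.2 kcal/mol below the complex of the two partners, with C5-C3 at 1.55 Å (bond order 0.97), N2-C7 at 1.61 Å (0.94). From the point at 96% of that stretch the energy has 9.8 kcal/mol yet to fall to the minimum at the product end of the path. The step comes with a -52.0 kcal/mol reaction energy at B3LYP-D3(BJ)/def2-SVP in the gas phase, in electronic energy, between the minima at the two ends of the path.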